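`C/[CH:7]=[CH:8]/[CH:5]=[CH2:6].C=C[CH:9]=[O:1]>>C=C[C@@H:9]1[CH2:6][CH:5]=[CH:8][C@H:7](C)[O:1]1`

`CC(=O)O/[CH:7]=[CH:8]/[CH:5]=[CH2:6].C=C[CH:9]=[O:1]>>C=C[C@H:9]1[CH2:6][CH:5]=[CH:8][C@@H:7](OC(C)=O)[O:1]1`

The two reactions shown share their class: either one, taken from left to right as drawn, is a hetero-Diels-Alder reaction of a diene with a heterodienophile.

The single change between the two structures is the group on C7: the methyl member carries a methyl group there, the acetoxy member an acetoxy group bound through its ester oxygen. The left-hand side of each reaction holds two separate molecules. One is a diene, an open chain of four carbons in the sequence C6, C5, C8, C7, with double bonds between C6 and C5 and between C8 and C7. The other is an aldehyde with carbonyl carbon C9 and carbonyl oxygen O1, and with a vinyl group on C9. The right-hand side of each reaction holds one molecule, with a six-membered ring of O1, C9, C6, C5, C8 and C7. In both members, two bonds form: the new bond C6-C9 and the new bond C7-O1. C6-C5, C8-C7 and C9-O1 each drop to a single bond, and C5-C8 rises to a double bond. The varied group sits directly on an atom whose bonds change: on the left-hand side on the terminal diene carbon C7, on the right-hand side on the ring carbon C7, now bonded to O1.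

Which member has the lower, that is the more negative, reaction energy is said only for differences above 1.0 kcal/mol; reactants and products keep the structures optimised at B3LYP-D3(BJ)/def2-SVP, where their harmonic frequencies are computed as well; only the kind of energy changes; level and medium stay B3LYP-D3(BJ)/def2-SVP and the gas phase; one definition serves both members: right-hand side less left-hand side, taken between the separate, relaxed molecules of the two sides; the conditions behind a free energy are an ideal gas at 1 atm for each molecule, and 298.15 K; both reactions join two molecules into one; the entropy lost with the free motion of two molecules enters only the free energy, with a plus sign. In electronic energy, -23.2 kcal/mol is computed as the reaction energy of the methyl member, -25.2 kcal/mol as that of the acetoxy member: a difference of 2.0 kcal/mol, and the acetoxy member lies lower. The methyl member's reaction energy in free energy amounts to -4.5 kcal/mol, the acetoxy member's to -6.5 kcal/mol; the acetoxy member's reaction energy is the lower of the two, by 2.0 kcal/mol. Subtracting the methyl member's reaction energy from the acetoxy member's gives the energy of a formal exchange: the acetoxy member's reaction forwards, the methyl member's backwards. As the kind of energy changes, the methyl member's reaction energy shifts by +18.7 kcal/mol, the acetoxy member's by +18.7 kcal/mol: the difference stays at -2.0 kcal/mol, the same to the tenth. From 470 reactions of this class 479 pairs were formed and counted: a pair's difference changes by a median of 0.3 kcal/mol, against 18.9 kcal/mol for a reaction energy alone, both as sizes; in eight pairs out of ten the change is 0.7 kcal/mol or less; for the 337 pairs that can be ranked in electronic energy, the ranking in free energy is the same in 317, reversed in none and too close to call in 20; this pair was itself counted. In the case of one more pair from this class, estimate the difference in free energy by the one in electronic energy; eight times out of ten the two lie within 0.7 kcal/mol; in 317 of the 337 ranked pairs the lower member stays the same; for a single reaction energy the median shift is 18.9 kcal/mol, two times the difference's 0.3 kcal/mol or more; whether the harmonic treatment is right in itself, these counts do not say. In this pair the difference is the same to the tenth at both settings, within the rule's 0.7 kcal/mol; the ranking is the same both times: the acetoxy member lies lower in electronic energy and in free energy.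

How often such an estimate holds was counted on some computed cases of the class; for further cases it may hold less often.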